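Look at the structures in `[CH:7]#[N+:4][S-:8].C/[CH:2]=[N:3]/c1ccccc1>>C[C@@H:2]1[CH:7]=[N:4][S:8][N:3]1c1ccccc1`. C2 carries a methyl group and a hydrogen and has a double bond to N3, which carries a phenyl group. C7 carries one hydrogen and has a triple bond to N4, which bears the formal plus charge. S8, bonded to N4, bears the formal minus charge. The step drawn here, read from left to right, is a 1,3-dipolar cycloaddition of a nitrile sulfide to an imine. This way round is computed here as a rival to the other one; whether partners of these two kinds take it in an experiment is not said here. Two bonds form, C7-C2 and S8-N3, while C2-N3 drops to a single bond and C7-N4 drops to a double bond. The product as drawn has a ring of five atoms.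

How high is the barrier? And when one saddle point can be quoted as several numbers, which number do you mean? Before any value, here is our convention: the level is ωB97M-V/def2-TZVP//B3LYP-D3(BJ)/def2-SVP in the gas phase and the energies are given in electronic energy, unless something else is named; a barrier is counted from the separated molecules.

Start with the bare count: the saddle point carries a 16.6 kcal/mol barrier in electronic energy above the separated molecules at ωB97M-V/def2-TZVP//B3LYP-D3(BJ)/def2-SVP in the gas phase. What comes with the zero-point energy? You arrive at an 18.0 kcal/mol barrier in electronic energy with zero-point energy above the separated molecules at ωB97M-V/def2-TZVP//B3LYP-D3(BJ)/def2-SVP in the gas phase. Take enthalpy, and you have a 17.1 kcal/mol barrier in enthalpy above the separated molecules at ωB97M-V/def2-TZVP//B3LYP-D3(BJ)/def2-SVP in the gas phase. And free energy? Here the saddle point carries a 29.1 kcal/mol barrier in free energy (harmonic, 1 atm) above the separated molecules at ωB97M-V/def2-TZVP//B3LYP-D3(BJ)/def2-SVP in the gas phase. Change the treatment of the low modes, and you reach a 29.8 kcal/mol barrier in free energy (low modes after Grimme, 1 atm) above the separated molecules at ωB97M-V/def2-TZVP//B3LYP-D3(BJ)/def2-SVP in the gas phase.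

Now the standard state. The standard state of a free energy for dissolved molecules is the fixed reference concentration at which each species is counted, in place of the fixed reference pressure used for a gas. On that footing you find a 27.2 kcal/mol barrier in free energy (harmonic, 1 M) above the separated molecules at ωB97M-V/def2-TZVP//B3LYP-D3(BJ)/def2-SVP in the gas phase. With the other low-mode treatment, the figure is a 27.9 kcal/mol barrier in free energy (low modes after Grimme, 1 M) above the separated molecules at ωB97M-V/def2-TZVP//B3LYP-D3(BJ)/def2-SVP in the gas phase.

From where do you count? How far apart do the two zeros lie? Counted from the complex of the two partners the barrier in electronic energy at B3LYP-D3(BJ)/def2-SVP in the gas phase is 9.3 kcal/mol higher than counted from the separated molecules. One caution: in a basis of this size each partner borrows the other's basis functions once the two are close, which lowers the complex and the transition state by a few kcal/mol against the separated molecules (basis-set superposition). The saddle point then carries a 25.1 kcal/mol barrier in electronic energy above the complex of the two partners at ωB97M-V/def2-TZVP//B3LYP-D3(BJ)/def2-SVP in the gas phase. In free energy, you get a 27.4 kcal/mol barrier in free energy (harmonic, 1 atm) above the complex of the two partners at ωB97M-V/def2-TZVP//B3LYP-D3(BJ)/def2-SVP in the gas phase.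

Where does the step lead? The path has a reaction energy of -26.8 kcal/mol in electronic energy between the minima at the two ends of the path at ωB97M-V/def2-TZVP//B3LYP-D3(BJ)/def2-SVP in the gas phase. It also has a reaction energy of -17.7 kcal/mol in electronic energy between the minima at the two ends of the path at B3LYP-D3(BJ)/def2-SVP in the gas phase.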